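`COC(=O)[C:6]1=[C:5](C(=O)OC)[CH2:4][S:9](=O)(=O)[CH2:1]1`

Two methyl ester groups sit on C5 and C6, the doubly bonded carbons next to the methylene carbons C4 and C1, and two oxygens sit on S9, the sulfur joined to both methylene carbons, in the reaction `COC(=O)[C:6]1=[C:5](C(=O)OC)[CH2:4][S:9](=O)(=O)[CH2:1]1>>COC(=O)[C:6]([C:5](C(=O)OC)=[CH2:4])=[CH2:1].O=[S:9]=O`. The step drawn here, read from left to right, is a cheletropic loss of sulfur dioxide from a 3-sulfolene to a diene. The reactant, `COC(=O)[C:6]1=[C:5](C(=O)OC)[CH2:4][S:9](=O)(=O)[CH2:1]1`, is one molecule with a five-membered ring of four carbons and one sulfur. C1 and C4, the two carbons bonded to sulfur, each bear two hydrogens and no further group. Each ester group is attached to the ring through its carbonyl carbon. C1 and C4 carry the same groups, and so do C5 and C6, which makes the two halves of the ring alike as drawn. The right side holds two separate molecules. One is the diene `[CH2:4]=[C:5]([C:6](=[CH2:1])C(=O)OC)C(=O)OC`, an open chain of four carbons in the sequence C1, C6, C5, C4, with a methylene end at C1 and another at C4. The other is sulfur dioxide, `O=[S:9]=O`, in which S9 is double bonded to each of its two oxygens. Two bonds break, C4-S9 and C1-S9, and S9 has no bond to carbon on the product side. In the reactant, C4-C5 and C6-C1 are single bonds, and C5-C6 is the ring's carbon-carbon double bond. On the product side, C4-C5 rises to a double bond and C6-C1 rises to a double bond. C5-C6 drops to a single bond. Both levels are run on one set of geometries, from B3LYP-D3(BJ)/def2-SVP; each reaction energy is taken between the separate, relaxed molecules of the two sides; the energies are electronic, in the gas phase. From B3LYP-D3(BJ)/def2-SVP to ωB97M-V/def2-TZVP this step's reaction energy goes from 6.3 kcal/mol to 15.4 kcal/mol; that is a shift of +9.1 kcal/mol. For this class (493 counted steps), the median shift is +8.8 kcal/mol, with eight of ten between +7.6 kcal/mol and +10.1 kcal/mol; this step, one of those counted, lies inside that span. Given a further step of the class, add 8.8 kcal/mol to the value at B3LYP-D3(BJ)/def2-SVP, and the result estimates that step's reaction energy at ωB97M-V/def2-TZVP; 1.3 kcal/mol is the margin, as far as that span reaches from the median; that margin is on the change of level alone. This step by the rule: 6.3 kcal/mol plus 8.8 kcal/mol comes to 15.1 kcal/mol, against 15.4 kcal/mol at ωB97M-V/def2-TZVP; the difference, 0.3 kcal/mol, is inside the margin.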